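At the reactant end of the path stand two partners, `CNC(C)(C)C` and `C=O`, each with its bonds as drawn. The whole step is `CC(C)(C)[NH:8][CH3:6].[O:2]=[CH2:9]>>CC(C)(C)[NH:8][CH2:9][O:2][CH3:6]`. Reading it as I read any scheme, I look for what has moved. N8 carries a tert-butyl group, a hydrogen and the methyl carbon C6. C9 is the carbon of formaldehyde, double-bonded to O2. In the product N8 keeps its tert-butyl group and its hydrogen, C9 sits on N8, and O2 links C9 to C6. So the methyl group has moved from nitrogen to oxygen, and the formaldehyde carbon has gone onto nitrogen.

Two bonds form and one breaks: C9-N8 forms, C6-O2 forms, C6-N8 breaks. C9-O2 drops to a single bond. In the calculation the transition state holds the reacting atoms in a ring of four atoms.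

A chemist planning this step wants three things settled. How high is the climb? Where along the path does the top lie? And do the bonds change together or one after the other?

Two conventions come with the numbers. What follows is electronic energy at B3LYP-D3(BJ)/def2-SVP in the gas phase wherever nothing else is named, with each barrier counted from the complex of the two partners. Bond orders are Wiberg bond orders in the IAO basis.

Now to the atoms themselves. Three distances tell the story: C9-N8, C6-O2 and C6-N8, each with its bond order beside it. At 1% of the stretch of the path in which the bonds change the electronic energy at B3LYP-D3(BJ)/def2-SVP in the gas phase is 3.7 kcal/mol above the complex of the two partners, with C9-N8 at 2.19 Å (bond order 0.23), C6-O2 at 2.83 Å (0.01), C6-N8 at 1.46 Å (1.02).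

Next, look for the top of the climb. The transition state comes at 73% of the stretch of the path in which the bonds change, and judged by how far the bond changes have come, the transition state is late. For that top the calculation gives a barrier in electronic energy above the complex of the two partners at B3LYP-D3(BJ)/def2-SVP in the gas phase that comes to 63.3 kcal/mol. Beside it stands a barrier in electronic energy above the complex of the two partners at ωB97M-V/def2-TZVP//B3LYP-D3(BJ)/def2-SVP in the gas phase that comes to 63.8 kcal/mol.

What do the four ring atoms look like around the top? The thing to look at is C6, with its link to N8 and its link to O2. At 75% of the stretch of the path in which the bonds change the electronic energy at B3LYP-D3(BJ)/def2-SVP in the gas phase is 62.9 kcal/mol above the complex of the two partners, with C9-N8 at 1.48 Å (bond order 0.93), C6-O2 at 2.07 Å (0.48), C6-N8 at 2.10 Å (0.42).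

Now the sequence, the question any mechanism drawing has to answer with its arrows. Along the path the bonds change in one stage. As for the order, along the path C6-O2 lags behind C9-N8, and along the path C6-N8 lags behind C9-N8. Each bond has its own mark on the path. C9-N8 reaches half of its change at 35% of the stretch of the path in which the bonds change, C6-N8 reaches half of its change at 71% of that stretch, and C6-O2 reaches half of its change at 76% of that stretch.

On the other side of the top, watch the same three distances again. At 98% of the stretch of the path in which the bonds change the electronic energy at B3LYP-D3(BJ)/def2-SVP in the gas phase is 33.4 kcal/mol above the complex of the two partners, with C9-N8 at 1.43 Å (bond order 1.02), C6-O2 at 1.73 Å (0.86), C6-N8 at 2.32 Å (0.07). At 98% of that stretch the path is not yet at its end: the energy there lies 41.3 kcal/mol above the minimum at the product end of the path. For the whole step the calculation finds a reaction energy in electronic energy between the minima at the two ends of the path at B3LYP-D3(BJ)/def2-SVP in the gas phase that comes to -7.9 kcal/mol.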